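Start with the drawing, since the groups on the reacting atoms are what a chemist sees first. In the sulfine `C/[C:5](=[S+:4]\[O-:3])c1cccc(C(F)(F)F)c1`, C5 is double-bonded to S4 and carries a methyl group and an aryl ring with a trifluoromethyl group of its own. As drawn, S4 has the positive charge and O3, attached to it, has the negative one. The partner `[CH:7]#[C:9]C(F)(F)F` is a terminal alkyne: C7 is the end that carries hydrogen, and C9 carries a trifluoromethyl group.

The three atoms C5, S4 and O3 add across the triple bond, and a ring of five atoms closes, made of those three and the two alkyne carbons. There are two ways to line the partners up. On the substituted carbon at carbon path, C5-C9 forms and O3-C7 forms, giving `C[C@@:5]1(c2cccc(C(F)(F)F)c2)[S:4][O:3][CH:7]=[C:9]1C(F)(F)F`, with the alkyne's trifluoromethyl group on the ring carbon attached to C5. On the substituted carbon at oxygen path, C5-C7 forms and O3-C9 forms, giving `C[C@@]1(c2cccc(C(F)(F)F)c2)C=C(C(F)(F)F)OS1`, with that group on the ring carbon attached to oxygen. In both products the triple bond has become a ring double bond, and the carbon-sulfur double bond has become a single bond.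

The forecaster reasoned that the trifluoromethyl group would polarize the alkyne strongly. It reasoned that the empty orbital would be concentrated on the terminal carbon C7. It thought that C9 would be the poorer acceptor. The forecaster argued that C5 would be the end of the dipole with the larger filled-orbital coefficient. The forecaster judged that C5 would pair well with C7, and that the small atom O3 would be the right partner for C9. It thought that the other alignment would press C9 and its trifluoromethyl group directly against the methyl and aryl groups on C5. The forecaster expected that the substituted carbon at oxygen path would have the lower barrier, and it guessed a size for the gap between the two barriers.

Energies are given in electronic energy at ωB97M-V/def2-TZVP//B3LYP-D3(BJ)/def2-SVP in the gas phase, unless something else is named, and a barrier is counted from the separated molecules. The blind forecast that the substituted carbon at oxygen path would have the lower barrier does not hold: the barrier in electronic energy above the separated molecules at ωB97M-V/def2-TZVP//B3LYP-D3(BJ)/def2-SVP in the gas phase on the substituted carbon at oxygen path, 19.5 kcal/mol, is higher than that on the substituted carbon at carbon path, 17.3 kcal/mol. On the gap itself, the blind forecast of 3.0 kcal/mol for the gap by which the substituted carbon at oxygen path would lie below the other, both barriers taken in electronic energy above the separated molecules at ωB97M-V/def2-TZVP//B3LYP-D3(BJ)/def2-SVP in the gas phase, came out 5.2 kcal/mol too large.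

Next come the two saddle points, one at a time. By bond order is meant the Wiberg bond order in the IAO basis, at B3LYP-D3(BJ)/def2-SVP. The optimised structure on the substituted carbon at carbon path has C5-C9 at 2.39 Å and O3-C7 at 1.99 Å at the transition state of the substituted carbon at carbon path. C5-C9 has made 25% of its change in bond order, and O3-C7 has made 32% of its change in bond order.

Turning to the other alignment, the optimised structure on the substituted carbon at oxygen path has C5-C7 at 2.25 Å and O3-C9 at 2.08 Å at the transition state of the substituted carbon at oxygen path. C5-C7 has made 31% of its change in bond order, and O3-C9 has made 28% of its change in bond order. The transition state is early in both paths.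

Back to the energies, now with both structures in hand. The barrier in electronic energy above the separated molecules at ωB97M-V/def2-TZVP//B3LYP-D3(BJ)/def2-SVP in the gas phase of the substituted carbon at oxygen path lies 2.2 kcal/mol above that of the substituted carbon at carbon path. The substituted carbon at carbon path is favoured over the substituted carbon at oxygen path, of the paths computed.

Now the two ring products, each with five atoms in the new ring. The reaction energy in electronic energy between the separate, relaxed molecules of the two sides at ωB97M-V/def2-TZVP//B3LYP-D3(BJ)/def2-SVP in the gas phase on the substituted carbon at carbon path, -54.8 kcal/mol, is lower than that on the substituted carbon at oxygen path, -52.1 kcal/mol.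

And with the functional used for the geometries, how do the two barriers stand? The barrier in electronic energy above the separated molecules at B3LYP-D3(BJ)/def2-SVP in the gas phase on the substituted carbon at oxygen path, 10.7 kcal/mol, is higher than that on the substituted carbon at carbon path, 6.8 kcal/mol.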